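Take the drawing first: `CC(C)c1ccc(-c2nc(=O)n(Cc3ccccc3)c3ccc(OC[C:4]#[CH:5])cc23)cc1.COc1ccc([N:7]=[N+:9]=[N-:3])cc1>>COc1ccc(-[n:7]2[cH:5][c:4](COc3ccc4c(c3)c(-c3ccc(C(C)C)cc3)nc(=O)n4Cc3ccccc3)[n:3][n:9]2)cc1`. On the left stands the substrate, a terminal alkyne with C4 triple-bonded to C5. C5 bears the hydrogen, and C4 bears the methylene of an aryl ether. The ether hangs on a fused ring framework that carries a benzyl group and an isopropylphenyl group. The anisyl azide has N7 on its ring, N9 in the middle and N3 at the far end. In the product C5-N7 and C4-N3 are new bonds, and N7, C5, C4, N3 and N9 sit in one triazole ring.

Read left to right, the step is a cycloaddition of an azide to a terminal alkyne that gives the 1,4-triazole.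

The forecaster was given the drawings, the bonds that change, the method and the questions, but no number. The forecaster expected one step in which both new bonds form. It reasoned that the azide would have to bend at N9 and the alkyne at C4 and C5. The forecaster argued that this bending should make up the bulk of the barrier, and that the new bonds would pay back little of it at the saddle point. The forecaster judged the alkyne unactivated. It thought the ether oxygen would withdraw only weakly, and that the distant ring framework would do almost nothing at C4 and C5. The methoxy group on the azide should change the barrier very little. From this the forecaster expected a barrier close to that of simple azides with plain alkynes. It thought that contact between the anisyl ring and the large substrate might trim that figure slightly.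

The forecaster reasoned that a strongly exothermic reaction with costly bending should have both forming bonds still long at the transition state. It expected the open terminal nitrogen N3 to carry much of the negative charge and to make the shorter contact. The forecaster mistook the aryl-bearing N7 for the less nucleophilic end, though in an azide the substituted nitrogen is the more nucleophilic one, and from that premise expected C5-N7 to be the longer of the two.

OrbMol v2 (a neural network potential) supplied the geometries and energies. The potential imitates ωB97M-V/def2-TZVPD. Energies and geometries both carry a correction from a small network trained on similar steps at the potential's target DFT level. Gas-phase electronic energy is meant, measured from the separate molecules. GFN2-xTB yielded the Wiberg bond orders and the charges.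

The reactants face a 13.6 kcal/mol barrier. The blind guess of 19.5 kcal/mol for the barrier proved 5.9 kcal/mol too high. The whole step carries a reaction energy of -77.2 kcal/mol between the isolated, relaxed molecules of the two sides. The path was traced from one initial conformer.

Now the bonds themselves. The alkyne carbons show a C5-C4 bond order of 2.59 at the saddle point. The azide has an N7-N9 bond order of 1.44 and an N9-N3 bond order of 2.09. The new bonds stand at a C5-N7 bond order of 0.25 and a C4-N3 bond order of 0.26.

The triazole ring of the product has a C5-N7 distance of 1.35 Å at the product end and C4-N3 measuring 1.36 Å at the product end. The transition state has C5-N7 at 2.12 Å. The guess of 2.24 Å for C5-N7 came out 0.12 Å too long. Its partner bond shows a C4-N3 separation of 2.15 Å in the transition state. The guess of 2.17 Å for C4-N3 lay 0.02 Å too long.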